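How high is the barrier when a ruthenium complex passes hydrogen to a ketone carried on a pyrrole ring?

The step is drawn as follows: `CC1(C)C=C(n2cccc2[C:3](C)=[O:4])c2cc(C#N)ccc2O1.[RuH:6]<-1<-2<-3<-4<-56(<-[c]7(C)[cH]5[cH]4[c]3([cH]2[cH]17)C(C)C)<-[NH:5](C)CC[O]6>>CC1(C)C=C(n2cccc2[C@@H:3](C)[OH:4])c2cc(C#N)ccc2O1.[Ru:6]<-1<-2<-3<-4<-56([O]CC[N:5]6C)<-[cH]6[c]5([cH]1[cH]4[c]3(C)[cH]62)C(C)C`. Ru6 holds H6 and the amine N5, which carries H5 and a methyl group, and an ethylene bridge ties N5 to the alkoxide oxygen, forming a chelate ring at the metal. The ketone C3-O4 has a methyl group on C3 and stands on a pyrrole ring, whose nitrogen bears a benzopyran ring system with a nitrile group. In the starting complex Ru6 bears cymene and an amino alkoxide. What happens here is the reduction of a carbonyl group by a ruthenium hydride and the amine bound beside it. By the drawing, C3-H6 and O4-H5 form while Ru6-H6 and N5-H5 break. Both energies and geometries come from OrbMol v2, which is a neural network potential. At the start and at the end the two drawn molecules lie together as a single complex. This is a single step of the cycle, from a complex treated as formed. The aromatic ring on C3 points away from the ring ligand of Ru6, and the opposite arrangement was not computed.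

The forecaster saw the structures, the type of step, the method and a remark on the start, and no number. The forecaster reasoned that the carbonyl could take H6 and H5 in one outer-sphere event, without O4 attaching to Ru6, and that a hydrogen bond from H5 to O4 already held the start together, which raised the apparent barrier a little. It judged the carbonyl a poor acceptor, as the pyrrole nitrogen pushed electron density through the ring into C3 and reduction gave up that conjugation. It also reasoned that the substituted ring on the pyrrole crowded C3, although its placement avoided the worst contact with the cymene. It weighed against this an electron-rich metal, whose anionic alkoxide made the hydride strongly donating, and expected a modest barrier. It expected hydride movement to lead and the proton to follow, along an asynchronous concerted path. It judged the step mildly uphill, with the lost conjugation and the unsaturated metal as the cost, and with alkoxide and amido donation and a hydrogen bond from the new hydroxyl recovering much of it. It reasoned that an uphill step implied a somewhat late saddle point, with Ru6-H6 stretched only moderately.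

OrbMol v2 aims to copy ωB97M-V/def2-TZVPD; a small network trained at this level on similar steps corrected the electronic energies. Electronic energies contain no zero-point energy, and a hydrogen moves in this step. Values are gas-phase electronic energy, measured from the starting form. The calculation takes the step through a saddle point 19.6 kcal/mol above the start. Only one starting arrangement and conformer of the partners was followed. The guess of 11.0 kcal/mol for the barrier ended up 8.6 kcal/mol too low. Counted from the start, the final form is 6.3 kcal/mol higher, and the guess for end minus start, 4.0 kcal/mol, lay 2.3 kcal/mol too low. The end form has a return barrier of 13.3 kcal/mol.

C3-H6 stands at 1.18 Å in the transition state, and for C3-H6 at the saddle point the forecast stood at 1.50 Å, 0.32 Å too long. At the saddle point Ru6-H6 is 1.98 Å, and the guess for Ru6-H6 in the transition structure, 1.77 Å, ended up 0.21 Å too short. N5-H5 comes to 1.17 Å in the transition state, and O4-H5 is 1.36 Å in the transition structure. O4-C3 stands at 1.34 Å at the saddle point, and Ru6-N5 is 2.11 Å at the saddle point. The angle Ru6-H6-C3 is 145° at the saddle point, and the angle N5-H5-O4 measures 170° at the saddle point. The hydride still bridges metal and carbon at the saddle point, nearer to carbon, while the proton is on the move. No bond lengths are given for the start and the end, as too few were checked. A stop on the way, at an ion pair in which only the hydride has moved, is not ruled out by this method, and it would mean a second saddle point.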